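Which groups sit on and next to the reacting atoms in `CC[C:4](CC(F)F)([CH2:2]C)[S@:8](C)=[O:3]>>CC/[C:4](CC(F)F)=[CH:2]\C.C[S:8][OH:3]`? As drawn, from left to right, this step is a sulfoxide syn elimination.

C4 is the carbon that carries the sulfur. Its four bonds go to S8, to an ethyl group, to a difluoroethyl group with both fluorines on the terminal carbon, and to C2, the methylene carbon of a second ethyl group. C4 bears no hydrogen. S8 is drawn as a stereocentre and carries a methyl group and O3, joined by a drawn double bond. C2 bears a methyl group, H2 and one further hydrogen.

Which bonds change, and between which atoms? The H2-C2 bond breaks and the H2-O3 bond forms, which moves H2 from carbon to oxygen. The C4-S8 bond also breaks.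

What is new in the products? The reactant gives two molecules. In the alkene, the C2-C4 bond rises to a double bond; C4 now bears the ethyl and difluoroethyl groups, and C2 bears the methyl group and one hydrogen. In methanesulfenic acid, sulfur is singly bonded to O3, which now bears the former H2.

Electronic energies in the gas phase, barriers from the reactant at its lowest located minimum; both levels on geometries from B3LYP-D3(BJ)/def2-SVP. Between B3LYP/def2-SVP and B3LYP-D3(BJ)/def2-SVP this step's barrier moves by +1.2 kcal/mol: from 20.3 kcal/mol to 21.5 kcal/mol. The median move among 121 steps of its class computed alike is +1.0 kcal/mol; between +0.1 kcal/mol and +2.1 kcal/mol fall eight of ten moves: this step lies inside that span. The median move of the class, +1.0 kcal/mol, falls short of the allowance in size, so the allowance weighs more; for a next step computed alike expect the barrier at B3LYP-D3(BJ)/def2-SVP within 1.1 kcal/mol of its barrier at B3LYP/def2-SVP plus the class's median: of the steps counted, eight of ten or more bear that out. Left as it stands, this step's 20.3 kcal/mol at B3LYP/def2-SVP lies 1.2 kcal/mol from its barrier at B3LYP-D3(BJ)/def2-SVP; counting the median in, the sum is 21.3 kcal/mol, the distance 0.2 kcal/mol: within the allowance. The 121 steps counted do not include this step. B3LYP-D3(BJ)/def2-SVP puts this step's barrier too low: on the same geometries ωB97M-V/def2-TZVP gives 33.3 kcal/mol.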